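At the reactant end of the path, before any bond has started to change, stands the left side of `O=[N+]([O-])c1cccc([C@:7]23[CH:2]=[CH:11][C@H:8]([CH:5]=[CH:6]2)[CH2:1][CH2:10]3)c1>>O=[N+]([O-])c1cccc(-[c:7]2[cH:2][cH:11][cH:8][cH:5][cH:6]2)c1.[CH2:1]=[CH2:10]`. As drawn, from left to right, this step is a retro-Diels-Alder loss of an alkene from a bicyclooctadiene to an arene. The reactant has two bridgehead carbons, C7 and C8, and three two-carbon bridges join them. Two of these bridges are unsaturated. In one, C2-C11 is drawn as a double bond, with C2 attached to C7 and C11 attached to C8. In the other, C5-C6 is drawn as a double bond, with C6 attached to C7 and C5 attached to C8. The third bridge is saturated: the methylene carbon C10 is attached to C7, and the methylene carbon C1 is attached to C8. Each pair of bridges closes a six-membered ring.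

The two bridgeheads differ in what they bear. C8 carries one hydrogen. C7 carries no hydrogen; its fourth substituent is a benzene ring, attached through a carbon-carbon single bond, and that ring bears a nitro group meta to the point of attachment. C2, C11, C5 and C6 each carry one hydrogen, while C1 and C10 each carry two. The aryl group therefore stands at one end of the saturated bridge, on C7, and a hydrogen stands at the other end, on C8.

Two bonds break in this step: C7-C10 and C8-C1. No bond forms between atoms that were unconnected. The two carbons of the saturated bridge leave as ethene, `[CH2:1]=[CH2:10]`, and C1-C10 rises to a double bond. The six atoms C7, C2, C11, C8, C5 and C6 stay in one ring, which becomes a benzene ring in `O=[N+]([O-])c1cccc(-[c:7]2[cH:2][cH:11][cH:8][cH:5][cH:6]2)c1`. Within that ring, C7-C2, C7-C6, C11-C8 and C8-C5 gain double-bond character, and C2-C11 and C5-C6 give up their drawn double bonds to become ring bonds of the arene. The link from C7 to the nitro-bearing ring stays in place and joins two benzene rings in the product. Every hydrogen stays on its carbon, and the nitro group is untouched. How far have the two breaking bonds come at the saddle point, and how high does that point stand? How far a bond has come means the share that it has made of its change in Wiberg bond order between the path's two ends; energies are electronic, at B3LYP-D3(BJ)/def2-SVP, in the gas phase, counted from the minimum at the reactant end of the path. This step's barrier is 25.7 kcal/mol and its reaction energy -12.4 kcal/mol. The saddle point in numbers: C7-C10 2.16 Å (bond order 0.44) and C8-C1 2.02 Å (bond order 0.52). The 43 steps of its class, computed alike, have a median of 50% for how far the two breaking bonds have come at the saddle point, and eight of ten lie between 49% and 50%; here it is 49% on the mean: this step lies at the lower edge of that span. Of these steps the half with a reaction energy of -10.3 kcal/mol or under has its saddle points at a median of 49%, the other half at 50%: in this class the two halves do not part clearly; this step is of the more downhill half. From class to class: of the 87 classes computed alike, the third whose median reaction energies are the most downhill (-107.9 kcal/mol to -31.5 kcal/mol) has its classes' saddle points at a median of 27%, the middle third 39%, the third at the uphill end (-9.5 kcal/mol to +39.7 kcal/mol) 51%; this step's class, at -10.3 kcal/mol, is of the middle third; for related steps textbooks know this direction, the more downhill the earlier the saddle point, as the Hammond postulate. With the geometries unchanged, a better level, ωB97M-V/def2-TZVP, gives this step a barrier of 32.9 kcal/mol and a reaction energy of -6.1 kcal/mol. At ωB97M-V/def2-TZVP the median reaction energy for this step's class would be about -5 kcal/mol in place of -10.3 kcal/mol.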